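`CC(C)(C)[c:10]1[n:2][n:11][cH:1][n:3][n:4]1.CO[C:8]#[CH:6]`

C10 of the six-membered ring carries a tert-butyl group and C1 carries a hydrogen. These two ring carbons are linked through N2 and N11 on one side and through N3 and N4 on the other. In the second partner, C8 carries a methoxy group and C6 carries a hydrogen, and the two carbons share a triple bond.

The reaction as drawn is `CC(C)(C)[c:10]1[n:2][n:11][cH:1][n:3][n:4]1.CO[C:8]#[CH:6]>>CO[C:8]1=[CH:6][C@:10]2(C(C)(C)C)[N:2]=[N:11][C@H:1]1[N:3]=[N:4]2`. As drawn, from left to right, this step is a Diels-Alder reaction of an azine with an alkyne.

Two bonds form, C10-C6 and C1-C8. N2-N11 and N4-N3 gain double-bond character, and C6-C8, a triple bond on the left of the drawing, is a double bond on the right.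

The forecaster reasoned that the four ring nitrogens would pull density from C1 and C10. The forecaster reasoned that the methoxy group would push density toward C6, and it judged the two partners well matched. It argued that a stiff alkyne and a mere alkyl group on C10 would still set a limit on how easy the step could be.

The forecaster reasoned that C6 would be the nucleophilic end of the alkyne. It concluded that C10-C6 would change before C1-C8, even with the tert-butyl group on C10. The forecaster reasoned that the step would release much bonding energy, so the transition state should sit early. The path was expected to run in one concerted stage, with no intermediate after the transition state.

From here on, the setting, unless another is named: electronic energy, B3LYP-D3(BJ)/def2-SVP, the gas phase, with a barrier measured from the complex of the two partners. By bond order is meant the Wiberg bond order in the IAO basis, by charge the IAO charge.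

Where on the path does the transition state lie? The transition state is reached at 39% of the stretch of the path in which the bonds change. The bonds to look at there are C10-C6 and C1-C8. 39% of the way along the stretch of the path in which the bonds change, the electronic energy at B3LYP-D3(BJ)/def2-SVP in the gas phase lies 21.0 kcal/mol above the complex of the two partners; C10-C6 measures 2.08 Å (bond order 0.39), C1-C8 measures 2.33 Å (0.22). The blind forecast that the transition state would be early holds: at the transition state the two forming bonds stand, on average, at 30% of their change in bond order; under 40% counts as early and over 60% as late, so it is early; the per cent of the stretch measures something else, the place on the way.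

How high is the barrier? The calculation gives a barrier of 23.8 kcal/mol above the complex of the two partners, in electronic energy at ωB97M-V/def2-TZVP//B3LYP-D3(BJ)/def2-SVP in the gas phase. Beside it stands a barrier of 21.0 kcal/mol above the complex of the two partners, in electronic energy at B3LYP-D3(BJ)/def2-SVP in the gas phase. The blind forecast of 19.0 kcal/mol for the barrier in electronic energy above the complex of the two partners at B3LYP-D3(BJ)/def2-SVP in the gas phase proved 2.0 kcal/mol too low, which counts as a hit.

Where does each forming bond reach the middle of its change? C10-C6 reaches half of its change at 48% of the stretch of the path in which the bonds change. C1-C8 reaches half of its change at 62% of that stretch. The blind forecast that C10-C6 would change before C1-C8 along the path has the numbers leaning for it: they put C10-C6 ahead, though not by enough on every measure for a firm call.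

Then look again at C10-C6 and C1-C8. 97% of the way along the stretch of the path in which the bonds change, the electronic energy at B3LYP-D3(BJ)/def2-SVP in the gas phase lies 28.8 kcal/mol below the complex of the two partners; C10-C6 measures 1.57 Å (bond order 0.98), C1-C8 measures 1.58 Å (0.93). At 97% of that stretch the path is not yet at its end: the energy there lies 7.7 kcal/mol above the minimum at the product end of the path. The calculation finds a reaction energy of -36.5 kcal/mol between the minima at the two ends of the path, in electronic energy at B3LYP-D3(BJ)/def2-SVP in the gas phase.

Does the path run in one stage or in more? The blind forecast that the path would run in one stage holds: the path runs in one stage.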